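`F/[CH:9]=[CH:2]/[CH:6]=[CH2:3].O=C1C=CC(=O)[CH:7]=[C:4]1Cl`

Both dienes in this pair are four-carbon chains with a bare methylene end at C3 and a substituted carbon at C9: the fluoro member brings `[CH2:3]=[CH:6]/[CH:2]=[CH:9]/F`, the methyl member `[CH2:3]=[CH:6]/[CH:2]=[CH:9]/C`. The partner in both is `O=C1C=CC(=O)[C:4](Cl)=[CH:7]1`, in which C4 carries the chlorine and C7 carries a hydrogen. Each of these two ring carbons is bonded to a carbonyl carbon. Two bonds form, C3-C7 and C9-C4, the C3-C6, C2-C9 and C4-C7 double bonds become single, and in the product C6-C2 is a double bond of the new ring of six atoms. The group that is changed therefore stands on C9, an atom that gains a bond, and that bond reaches the chlorine-bearing carbon C4.

The forecaster reasoned that the methyl group would be the cleaner donor and would raise the diene's occupied frontier orbital. It thought fluorine would be mixed, with lone-pair donation set against a strong inductive pull. The forecaster judged the net effect of fluorine on the diene's donor strength to be close to neutral or slightly unfavourable. It also expected the methyl group to take more room than fluorine at the forming C9-C4 bond. The forecaster argued that this would eat into the electronic advantage of the methyl diene but would not erase it. The forecaster concluded that the methyl member would have the lower barrier, and it guessed a figure for the gap.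

Unless something else is named, an energy here is an electronic energy at ωB97M-V/def2-TZVP on geometries from B3LYP-D3(BJ)/def2-SVP in the gas phase, and a barrier is counted from the separated molecules. The blind forecast that the methyl member would have the lower barrier holds: the barrier in electronic energy above the separated molecules at ωB97M-V/def2-TZVP//B3LYP-D3(BJ)/def2-SVP in the gas phase for the fluoro member, 14.4 kcal/mol, is higher than that for the methyl member, 11.3 kcal/mol. On the size of the gap, the blind forecast of 1.3 kcal/mol for the gap by which the methyl member would lie below the other, both barriers taken in electronic energy above the separated molecules at ωB97M-V/def2-TZVP//B3LYP-D3(BJ)/def2-SVP in the gas phase, came out 1.8 kcal/mol too small, which counts as a hit. In the calculation, the barrier in electronic energy above the separated molecules at ωB97M-V/def2-TZVP//B3LYP-D3(BJ)/def2-SVP in the gas phase of the fluoro member lies 3.1 kcal/mol above that of the methyl member.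

The transition states come next, and with them the progress of each bond. The charges are IAO charges and the bond orders are of Wiberg's kind, in the IAO basis, at B3LYP-D3(BJ)/def2-SVP. The transition state is early in both members. The forming bond at the changed carbon is C9-C4, and its partner bond is C3-C7. Within each member, the two compare directly: at the transition state of the fluoro member, C3-C7 is further along than C9-C4, and at the transition state of the methyl member, C3-C7 is further along than C9-C4. How evenly the two forming bonds change is a separate question: the synchronicity at the transition state of the fluoro member, 0.59, is larger than that at the transition state of the methyl member, 0.49. The changed carbon itself carries a charge in each member: the charge on C9 at the transition state of the fluoro member, 0.19 e, is more positive than that at the transition state of the methyl member, -0.05 e. For the rest of the reacting centre, the two members are about the same in the mean share of their change in bond order that the two forming bonds have made, the charge on C3, the charge on C7 and the charge on C4, all at the transition state.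

Where the step ends is a matter of the relaxed products: the reaction energy in electronic energy between the separate, relaxed molecules of the two sides at ωB97M-V/def2-TZVP//B3LYP-D3(BJ)/def2-SVP in the gas phase for the methyl member, -41.9 kcal/mol, is higher than that for the fluoro member, -44.1 kcal/mol. A second pair of barriers completes the comparison: the barrier in electronic energy above the separated molecules at B3LYP-D3(BJ)/def2-SVP in the gas phase for the methyl member, 2.8 kcal/mol, is lower than that for the fluoro member, 7.1 kcal/mol.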